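Reading the drawing group by group: `O=C[C:3]([CH:6]=[CH2:7])=[CH2:2].c1cc(C[CH:9]=[O:5])co1>>O=C[C:3]1=[CH:6][CH2:7][C@H:9](Cc2ccoc2)[O:5][CH2:2]1`. C3 carries the formyl group, and it also holds the methylene end C2 and the vinyl unit C6-C7. That leaves C2 and C7 as the two open carbon ends of the unit C2, C3, C6, C7. In the other molecule, C9 is the aldehyde carbon, double-bonded to O5, and a methylene group joins C9 to a furan ring. The furan ring and the formyl group stay as drawn on both sides of the arrow.

The step drawn here, read from left to right, is a hetero-Diels-Alder reaction of a diene with a heterodienophile.

Two bonds form, C7-C9 and C2-O5. C9-O5 drops to a single bond, and so do C7-C6 and C3-C2, while C6-C3 rises to a double bond. In the product, C3, C6, C7, C9, O5 and C2 make a six-membered ring, with the formyl group on C3 and the furan-bearing methylene group on C9.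

The saddle point and the minima on both sides were optimised at B3LYP-D3(BJ)/def2-SVP in the gas phase, and each of the other levels is a single point on those geometries. At the saddle point the reacting atoms form a ring of six atoms, and the shape is endo.

Open questions for later me: how high does this saddle point stand above the separated molecules? How far does that number shift from level to level? And what does the reaction energy do across the same levels?

Here the level is B3LYP-D3(BJ)/def2-SVP in the gas phase, energies are told in electronic energy and a barrier is measured from the separated molecules, save where something else is named.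

Shifts come before the barriers themselves. Swapping only the basis set, from B3LYP-D3(BJ)/def2-SVP to B3LYP-D3(BJ)/6-31G(d)//B3LYP-D3(BJ)/def2-SVP the barrier, counted from the separated molecules, falls by 1.1 kcal/mol; both barriers are in electronic energy in the gas phase. Now on to other functionals, each with its own basis set: from B3LYP-D3(BJ)/def2-SVP to M06-2X/def2-TZVP//B3LYP-D3(BJ)/def2-SVP the barrier, counted from the separated molecules, rises by 5.7 kcal/mol; both barriers are in electronic energy in the gas phase. Next in line, from B3LYP-D3(BJ)/def2-SVP to PBE0-D3(BJ)/def2-TZVP//B3LYP-D3(BJ)/def2-SVP the barrier, counted from the separated molecules, rises by 1.4 kcal/mol; both barriers are in electronic energy in the gas phase. The last two levels share one functional and differ in basis set. With the first of that pair, from B3LYP-D3(BJ)/def2-SVP to ωB97X-D/6-311+G(d,p)//B3LYP-D3(BJ)/def2-SVP the barrier, counted from the separated molecules, rises by 5.6 kcal/mol; both barriers are in electronic energy in the gas phase. With the second, from B3LYP-D3(BJ)/def2-SVP to ωB97X-D/def2-TZVP//B3LYP-D3(BJ)/def2-SVP the barrier, counted from the separated molecules, rises by 7.3 kcal/mol; both barriers are in electronic energy in the gas phase.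

That leaves the barriers, in the same order, with the geometry's own level at the head of the list. Keeping the structures of the saddle point and of the minima on both sides as B3LYP-D3(BJ)/def2-SVP gave them, the barrier in electronic energy above the separated molecules in the gas phase is 14.1 kcal/mol at B3LYP-D3(BJ)/def2-SVP, 13.0 kcal/mol at B3LYP-D3(BJ)/6-31G(d), 19.8 kcal/mol at M06-2X/def2-TZVP, 15.5 kcal/mol at PBE0-D3(BJ)/def2-TZVP, 19.7 kcal/mol at ωB97X-D/6-311+G(d,p) and 21.4 kcal/mol at ωB97X-D/def2-TZVP.

Now the reaction energies, again with the geometry's own level leading off. For the step as drawn, the calculation has a -29.8 kcal/mol reaction energy between the separate, relaxed molecules of the two sides, in electronic energy at B3LYP-D3(BJ)/def2-SVP in the gas phase. Swapping only the basis set brings a -30.4 kcal/mol reaction energy between the separate, relaxed molecules of the two sides, in electronic energy at B3LYP-D3(BJ)/6-31G(d)//B3LYP-D3(BJ)/def2-SVP in the gas phase. Next come a -31.4 kcal/mol reaction energy between the separate, relaxed molecules of the two sides, in electronic energy at M06-2X/def2-TZVP//B3LYP-D3(BJ)/def2-SVP in the gas phase and a -34.6 kcal/mol reaction energy between the separate, relaxed molecules of the two sides, in electronic energy at PBE0-D3(BJ)/def2-TZVP//B3LYP-D3(BJ)/def2-SVP in the gas phase. The two levels that share a functional close the run, with a -31.5 kcal/mol reaction energy between the separate, relaxed molecules of the two sides, in electronic energy at ωB97X-D/6-311+G(d,p)//B3LYP-D3(BJ)/def2-SVP in the gas phase and a -30.6 kcal/mol reaction energy between the separate, relaxed molecules of the two sides, in electronic energy at ωB97X-D/def2-TZVP//B3LYP-D3(BJ)/def2-SVP in the gas phase.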